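`CC(C)[S:8][O:5][CH2:2][C:6]#[C:1]C(C)(C)C`

What groups sit around the reacting atoms of this sulfenate, and which bonds change when it rearranges?

Start with the drawing, where a tert-butyl group sits on the alkyne carbon C1 and an isopropyl group sits on the sulfur S8: `CC(C)[S:8][O:5][CH2:2][C:6]#[C:1]C(C)(C)C>>CC(C)[S@@:8](=[O:5])[C:1](C(C)(C)C)=[C:6]=[CH2:2]`. The step drawn here, read from left to right, is a [2,3]-sigmatropic rearrangement of a propargylic sulfenate to an allenyl sulfoxide.

In the reactant, a chain runs from S8 through O5 to the methylene carbon C2, and on to C6, the alkyne carbon that shares its triple bond with C1. S8 and C1 are the two ends of that chain, and they are the atoms that join: C1-S8 forms as a new bond, while C2-O5 breaks. At the saddle point the reacting atoms S8, O5, C2, C6 and C1 form a ring of five atoms. O5-S8 rises to a double bond, C6-C2 rises to a double bond, and C1-C6 drops to a double bond. In the product, C1 bears S8 beside its tert-butyl group, C6 is the middle carbon of an allene that ends in the methylene carbon C2, and S8 is a sulfoxide sulfur, drawn as a stereocentre.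

The geometries come from B3LYP-D3(BJ)/def2-SVP; the barriers, electronic energies in the gas phase, count from the reactant at its lowest located minimum. From B3LYP/def2-SVP to B3LYP-D3(BJ)/def2-SVP this step's barrier goes from 25.5 kcal/mol to 21.7 kcal/mol: by -3.8 kcal/mol. Computed alike, 138 steps of its class show a median move of -2.6 kcal/mol; eight of ten moves range from -3.9 kcal/mol to -0.5 kcal/mol: this step lies inside that span. For a next step computed alike expect the barrier at B3LYP-D3(BJ)/def2-SVP within 2.1 kcal/mol of its barrier at B3LYP/def2-SVP plus the class's median: no fewer than eight of ten counted steps lay within the allowance. With no median added, this step's two barriers, 25.5 kcal/mol and 21.7 kcal/mol, are 3.8 kcal/mol apart; counting the median in, the sum is 22.9 kcal/mol, the distance 1.2 kcal/mol: within the allowance. This step is not among the 138 steps counted.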